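A: Here are the bonds that change, in `Fc1cccc([C@@H:1]2[CH:3]=[CH:9][O:5]2)c1>>Fc1cccc(/[CH:1]=[CH:3]/[CH:9]=[O:5])c1`. O5-C1 breaks, O5-C9 rises to a double bond, C3-C1 rises to a double bond, and C9-C3 drops to a single bond.

B: What do the two ends look like?

A: The reactant has a ring of four atoms, with a meta-fluorophenyl group on its saturated carbon. That carbon is C1. The product is an open chain with an aldehyde at C9. As drawn, from left to right, this step is a four-electron ring opening of a 2H-oxete.

B: How high is the saddle point between the two ends? Does that number stay put when the kind of energy changes? And from where is it counted?

A: For the count, energies are given in electronic energy at ωB97M-V/def2-TZVP//B3LYP-D3(BJ)/def2-SVP in the gas phase, unless something else is named, and a barrier is counted from the reactant at its lowest located minimum. The saddle point of this opening carries a barrier in electronic energy above the reactant at its lowest located minimum at ωB97M-V/def2-TZVP//B3LYP-D3(BJ)/def2-SVP in the gas phase that comes to 21.4 kcal/mol.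

B: That is the bare electronic energy. What comes with the zero-point energy added?

A: The calculation then places a barrier in electronic energy with zero-point energy above the reactant at its lowest located minimum at ωB97M-V/def2-TZVP//B3LYP-D3(BJ)/def2-SVP in the gas phase that comes to 20.1 kcal/mol.

B: Enthalpy?

A: Next comes a barrier in enthalpy above the reactant at its lowest located minimum at ωB97M-V/def2-TZVP//B3LYP-D3(BJ)/def2-SVP in the gas phase that comes to 20.0 kcal/mol.

B: And at the level of the geometry alone?

A: Going from electronic energy to enthalpy at B3LYP-D3(BJ)/def2-SVP in the gas phase lowers the barrier, counted from the reactant at its lowest located minimum, by 1.4 kcal/mol.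

B: Now the free energy.

A: The free energy of activation is the difference in Gibbs free energy between the saddle point and the reactant, the quantity that enters the rate of the step. The harmonic treatment brings a barrier in free energy (harmonic, 1 atm) above the reactant at its lowest located minimum at ωB97M-V/def2-TZVP//B3LYP-D3(BJ)/def2-SVP in the gas phase that comes to 20.8 kcal/mol.

B: Can the standard state be switched?

A: With the other standard state, the calculation has a barrier in free energy (harmonic, 1 M) above the reactant at its lowest located minimum at ωB97M-V/def2-TZVP//B3LYP-D3(BJ)/def2-SVP in the gas phase that comes to 20.8 kcal/mol.

B: And the low modes?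

A: Their treatment yields a barrier in free energy (low modes after Grimme, 1 atm) above the reactant at its lowest located minimum at ωB97M-V/def2-TZVP//B3LYP-D3(BJ)/def2-SVP in the gas phase that comes to 20.4 kcal/mol. With that treatment and the other standard state, the calculation arrives at a barrier in free energy (low modes after Grimme, 1 M) above the reactant at its lowest located minimum at ωB97M-V/def2-TZVP//B3LYP-D3(BJ)/def2-SVP in the gas phase that comes to 20.4 kcal/mol.

B: The path also has a minimum at its reactant end. What does a count from there come to?

A: The path has a barrier in electronic energy above the minimum at the reactant end of the path at ωB97M-V/def2-TZVP//B3LYP-D3(BJ)/def2-SVP in the gas phase that comes to 21.4 kcal/mol.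

B: And where does the step lead?

A: The step shows a -33.0 kcal/mol reaction energy in electronic energy between the minima at the two ends of the path at B3LYP-D3(BJ)/def2-SVP in the gas phase. The path shows a -26.8 kcal/mol reaction energy in electronic energy between the minima at the two ends of the path at ωB97M-V/def2-TZVP//B3LYP-D3(BJ)/def2-SVP in the gas phase.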